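`[BH3-:3][NH3+:4].C[C@H](C1OCCO1)[CH:9]=[O:1]`

The bonds to make and break, H4-O1, H3-C9, H4-N4 and B3-H3, all sit in one labelled line: `[BH3-:3][NH3+:4].C[C@H](C1OCCO1)[CH:9]=[O:1]>>[BH2:3][NH2:4].C[C@H](C1OCCO1)[CH2:9][OH:1]`. The step drawn here, read from left to right, is a transfer of two hydrogens from an amine borane to a carbonyl group.

Take the left side molecule by molecule. `[BH3-:3][NH3+:4]` is the amine borane: B3 and N4 are joined to each other, each carries three hydrogens, and the drawing puts a formal minus charge on B3 and a formal plus charge on N4. H3 is one of the hydrogens on B3, and H4 is one of the hydrogens on N4. Beyond those hydrogens and each other, B3 and N4 carry nothing.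

The other partner, `C[C@@H]([CH:9]=[O:1])C1OCCO1`, is an aldehyde. C9 is its carbonyl carbon, doubly bonded to O1 and carrying one hydrogen of its own. The carbon next to C9 is a stereocentre, and it bears a methyl group, one hydrogen and an acetal carbon. That acetal carbon belongs to a five-membered ring made of two oxygens, two methylene carbons and the acetal carbon itself. None of the bonds at the stereocentre or in the acetal ring stands among those that change, and the stereocentre is drawn with the same configuration on both sides.

Now follow the atoms across the arrow. H3 leaves B3 and goes to C9, so H3-C9 forms and B3-H3 breaks. H4 leaves N4 and goes to O1, so H4-O1 forms and H4-N4 breaks. Both transfers belong to the same step, and the drawing holds no intermediate between them. C9-O1 drops to a single bond, and the aldehyde ends as the primary alcohol `C[C@@H]([CH2:9][OH:1])C1OCCO1`, with two hydrogens on C9 and one on O1. The amine borane ends as the aminoborane `[BH2:3][NH2:4]`, with two hydrogens on B3, two on N4 and no formal charges drawn. B3-N4 is drawn as a single bond on both sides.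

Counted from the complex of the two partners, the energies are electronic, at B3LYP-D3(BJ)/def2-SVP in the gas phase; how far a bond has come is measured by the share made of its change in Wiberg bond order from end to end of the path. 11.2 kcal/mol is the barrier, -17.2 kcal/mol the reaction energy. The saddle point has H4-O1 at 1.39 Å (bond order 0.28), H3-C9 at 1.36 Å (bond order 0.45), H4-N4 at 1.14 Å (bond order 0.61) and B3-H3 at 1.38 Å (bond order 0.49). The 166 steps of its class, computed alike, have a median of 38% for how far the four forming and breaking bonds have come at the saddle point, and eight of ten lie between 34% and 40%; here it is 40% on the mean: this step lies at the upper edge of that span, within a point of its end. Up to a reaction energy of -16.4 kcal/mol, their median, these steps make up the more downhill half, with saddle points at a median of 36%; the other half at 39%: in this class the bonds have come less far at the saddle points of the more downhill steps; this step is of the more downhill half. Three classes, computed alike and ordered by their median reaction energies, each with that median and, behind it, the median of how far the bonds have come at its saddle points: 252 steps of the kind a 1,3-dipolar cycloaddition of a diazo compound to an alkyne: -44.3 kcal/mol, 26%; this step's own class, 166 steps: -16.4 kcal/mol, 38%; 221 steps of the kind a Diels-Alder reaction of an azine with an alkene: -6.9 kcal/mol, 42%. In this step's class the bonds have come within 4 points of the class's median in eight of ten or more of the steps: so much to allow for on a next step of the class; less far the more downhill that next step is. At the more reliable ωB97M-V/def2-TZVP the median reaction energy for the Diels-Alder reaction of an azine with an alkene would be about -13 kcal/mol in place of -6.9 kcal/mol.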